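In the labelled reaction `c1ccc([C:1]([CH2:5][O:4][CH:3]=[CH2:2])=[CH2:8])nc1>>c1ccc([C:1](=[CH2:5])[CH2:8][CH2:2][CH:3]=[O:4])nc1`, C2-C8 forms and O4-C5 breaks. The step drawn here, read from left to right, is a Claisen-type [3,3]-sigmatropic rearrangement of an allyl vinyl or allyl aryl ether, sulfide or amine.

The reactant is an ether. On one side O4 carries a vinyl group, in which C3 bears one hydrogen and C2 bears two. On the other side it carries the allyl unit C5, C1, C8, in which C5 and C8 each bear two hydrogens. C1, the central carbon of this unit, bears no hydrogen; its third substituent is a pyridine ring, attached through the ring carbon next to the nitrogen. The reacting atoms run as an open chain of six atoms: C2, C3, O4, C5, C1, C8. Its two ends, C2 and C8, are methylene carbons, and each stands in a double bond, C2-C3 at one end and C1-C8 at the other. The two ends are unbonded in the reactant. C2-C8 forms and joins them, while O4-C5 breaks and cuts the chain at its centre. Four further bonds change their order: C3-O4 rises to a double bond, C5-C1 rises to a double bond, C2-C3 drops to a single bond, and C1-C8 drops to a single bond. At the saddle point the reacting atoms form a ring of six atoms, in a chair shape. The product is an open-chain aldehyde: C3 bears the carbonyl oxygen O4, C2 and C8 are linked methylene groups, and C1 bears the pyridine ring and a terminal methylene, C5.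

Electronic energies in the gas phase, barriers from the reactant at its lowest located minimum; both levels on geometries from B3LYP-D3(BJ)/def2-SVP. From B3LYP-D3(BJ)/def2-SVP to B3LYP-D3(BJ)/def2-TZVP this step's barrier goes from 27.8 kcal/mol to 26.2 kcal/mol: by -1.6 kcal/mol. The 2,091 steps of its class computed alike show -1.3 kcal/mol in the median for that change, eight of ten between -2.2 kcal/mol and -0.1 kcal/mol: this step lies inside that span. For a next step of this class computed alike: add the class's median to the barrier at B3LYP-D3(BJ)/def2-SVP and allow for 1.2 kcal/mol: so near the sum came to the barrier at B3LYP-D3(BJ)/def2-TZVP in eight of ten or more of these steps. For this step too the sum came within the allowance: 26.5 kcal/mol, 0.3 kcal/mol from its barrier at B3LYP-D3(BJ)/def2-TZVP.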